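Which bonds change in `O=C(Nc1ccc2sc(C[OH:4])nc2c1)c1ccc(OCC(F)(F)F)nc1.CN(C)c1cc[n+:1]([C:3](C)=O)cc1.CC(=O)[O-:7]>>C[C:3](=O)[O:4]Cc1nc2cc(NC(=O)c3ccc(OCC(F)(F)F)nc3)ccc2s1.CC(=O)[OH:7].CN(C)c1cc[n:1]cc1`, and how high is the barrier of this step?

In the substrate, O4 bears H4 and is joined to a methylene group, which stands on the ring carbon between sulfur and nitrogen of a fused ring system. In the acetyl dimethylaminopyridinium, C3 bears a methyl group and a carbonyl oxygen and is bonded to N1, the positively charged ring nitrogen. A dimethylamino group stands on the ring carbon opposite N1. O7 is the negatively charged oxygen of the acetate. O4-C3 and H4-O7 form, while C3-N1 and O4-H4 break. In the products, O4 bears the acetyl group, O7 bears the former H4 and N1 is neutral.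

The change drawn is an acyl transfer from an acyl pyridinium ion to an alcohol, with a carboxylate taking the proton.

The forecaster saw the structures, the bonds that change, the method and the questions, and no number. The forecaster reasoned that the electrostatic attraction within the tight ion cluster of the reactants would have to be partly paid for as base and alcohol are organised around C3. It reasoned that a very strong electrophile and a strongly basic acetate would keep the barrier in check. The forecaster expected deprotonation to activate O4 strongly and the O4-C3 bond to be fairly advanced. The forecaster judged the C3-N1 bond of the reactant to be weak and the neutral pyridine to be an excellent leaving group. It expected that bond to stretch substantially.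

On the reactant side, the two breaking bonds show a C3-N1 length of 1.48 Å at the path's start and O4-H4 measuring 1.02 Å at the path's reactant end. The computed saddle point shows lengths of 2.07 Å for O4-C3 and 1.15 Å for H4-O7 and 1.52 Å for C3-N1 and 1.26 Å for O4-H4. The forecast of 1.65 Å for O4-C3 ended up 0.42 Å too short. For the departing ring nitrogen, the forecast of 1.85 Å for C3-N1 lay 0.33 Å too long.

Wiberg bond orders come from GFN2-xTB. The two bonds between heavy atoms show a bond order of 0.24 for O4-C3 in the transition structure and a bond order of 0.84 for C3-N1. The two bonds to H4 show a bond order of 0.33 for O4-H4 and a bond order of 0.50 for H4-O7. On the product side, the new bonds show an O4-C3 distance of 1.38 Å at the end of the path and H4-O7 measuring 0.98 Å at the path's product end.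

Now the energies. Barriers count from the minimum on the reactant side, as gas-phase electronic energy; at the start of the path the molecules form a single complex. The energies and structures were taken from OrbMol v2, which is a neural network potential. The potential stands in for ωB97M-V/def2-TZVPD. A small network taught on like steps at the potential's target DFT level adjusted the electronic energies and left the geometries unchanged. The computation returns a barrier that comes to 4.2 kcal/mol. The blind guess of 12.0 kcal/mol for the barrier was 7.8 kcal/mol too high. For the step as a whole, the computed figure is a -13.9 kcal/mol reaction energy, between the path's two minima, the products lying together as one complex. One arrangement and conformer of the partners was followed, and a lower one may exist. Zero-point energy is missing from the electronic energies, and a hydrogen moves in this step. The path ends with the pyridine off the carbon, and a shallow adduct in between cannot be ruled out at the reference level.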